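`c1ccc2sc([C:4](CC[C@H]3CN4CCC3CC4)=[O:5])cc2c1.[RuH:1]<-1<-2<-3<-4<-5<-6([O]CC[NH:6]6C)<-[cH]6[c]1([cH]2[cH]3[c]5([cH]64)C(C)C)C`

Next to ruthenium Ru1 you find the hydride H1 and the nitrogen N6, which carries H6. Here is that complex with its partner, a benzothiophene ketone: `c1ccc2sc([C:4](CC[C@H]3CN4CCC3CC4)=[O:5])cc2c1.[RuH:1]<-1<-2<-3<-4<-5<-6([O]CC[NH:6]6C)<-[cH]6[c]1([cH]2[cH]3[c]5([cH]64)C(C)C)C>>c1ccc2sc([C@@H:4](CC[C@H]3CN4CCC3CC4)[OH:5])cc2c1.[Ru:1]1<-2<-3<-4<-5<-6([N:6](CC[O]1)C)<-[cH]1[cH]2[c]3(C)[cH]4[cH]6[c]51C(C)C`. The ketone carbon C4 bears O5, the benzothiophene ring and a chain that ends in a quinuclidine cage. What else holds on to the metal? The ligands of Ru1 at the start include cymene and an amino alkoxide. What happens here? As drawn, the step is a transfer of two hydrogens, one from ruthenium and one from nitrogen, to a carbonyl group. In the drawing C4-H1 and O5-H6 form while Ru1-H1 and N6-H6 break. The coordinates and energies were produced by OrbMol v2, which is a neural network potential. How do the partners lie? At the start and at the end the two drawn molecules form one complex.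

The forecaster was given the drawing, the kind of step, the method and a note on the starting form, and no number. The forecaster judged the complex saturated and neutral, with the alkoxide, a strong donor, making H1 quite hydridic. It pictured a loose start in which O5 accepts a hydrogen bond from H6 and the aromatic ring on C4 rests against the cymene, and it reasoned that the weak attraction between ring edge and ring face kept the saddle point low. It judged C4 somewhat less electrophilic than in a simple alkyl ketone, as the benzothiophene ring conjugates with the carbonyl, and, treating the chain and the cage amine as spectators, it expected a modest barrier. It expected a concerted but asynchronous transfer, with the hydride leading and the proton following, as O5 turns basic only when C4 takes H1. For the saddle point it therefore expected C4-H1 still long and Ru1-H1 only moderately stretched. It credited the product, an unsaturated metal amide, with donation from the nitrogen lone pair and a hydrogen bond to the new alcohol, yet it reasoned that the lost conjugation and the lost electron count at the metal made the step mildly uphill.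

Now for the calculation, geometry first: what does the transition state look like? C4-H1 stands at 1.28 Å at the saddle, and Ru1-H1 is 1.88 Å in the transition state. On C4-H1 in the transition state the forecaster said 1.50 Å, which is 0.22 Å too long. The forecast of 1.75 Å for Ru1-H1 at the saddle point ended up 0.13 Å too short. And H6? At the transition state O5-H6 measures 1.61 Å, and N6-H6 reads 1.06 Å in the transition structure. O5-C4 is 1.30 Å at the saddle point, and at the transition state Ru1-N6 reads 2.14 Å. The angle Ru1-H1-C4 is 153° in the transition state, and the angle N6-H6-O5 is 167° at the transition state. The aromatic ring on C4 faces the ring ligand of Ru1, and the opposite arrangement was not computed. The path runs through to the alcohol, and it is less sure that no ion pair, with the hydride alone moved, lies on the way behind a saddle point of its own. No bond lengths are given for the start and the end, as too few were checked. Turn now to the energies. OrbMol v2 aims to copy ωB97M-V/def2-TZVPD, and a small network trained at that level on like steps corrected the electronic energies. Zero-point energy is missing from the electronic energies, while a hydrogen moves in this step. The zero is the first minimum, with gas-phase electronic energy. The ketone crosses an 11.7 kcal/mol barrier. The barrier starts from a single conformer and arrangement of the partners, and a lower one may exist. The guess for the barrier, 9.0 kcal/mol, proved 2.7 kcal/mol too low. The end lies 1.4 kcal/mol below the start. The guess of 3.0 kcal/mol for the end minus the start ended up 4.4 kcal/mol too high.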